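Start at the reactant end of the path, with this molecule in front of you: `C[Si:2](C)(C)[C@H:5]1[CH:3]=[CH:1][CH:7]=[C:8]1[N+](=O)[O-]`. What do you see? A five-membered carbon ring that holds two carbon-carbon double bonds and one saturated carbon. That saturated carbon is C5, and it bears a hydrogen and the trimethylsilyl group, whose silicon is Si2. Go round the ring and you meet C5, C3, C1, C7 and C8, and then C5 again. C8 carries the nitro group. The two double bonds are C3-C1 and C7-C8.

Now look at the product end: `C[Si:2](C)(C)[C@@:8]1([N+](=O)[O-])[CH:5]=[CH:3][CH:1]=[CH:7]1`. What has moved? The silyl group stands on C8, beside the nitro group, and C5 keeps its hydrogen alone. The nitro group stays on C8 throughout, and the three methyl groups stay on silicon. Read off the drawings, Si2-C8 forms and Si2-C5 breaks. The ring answers with a shift of its double bonds: C5-C3 rises to a double bond, C7-C1 rises to a double bond, C8-C7 drops to a single bond and C1-C3 drops to a single bond.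

Two questions are open. Where on the path does the transition state lie? And do Si2-C5 and Si2-C8 change together, or one after the other?

You need two conventions for the walk. Barriers are counted from the minimum at the reactant end of the path; unless something else is named they are given in electronic energy, in the gas phase, at B3LYP-D3(BJ)/def2-SVP. Also, bond orders are Wiberg bond orders in the IAO basis.

Keep your eye on the silicon and its two ring carbons, C5 and C8. Where do the atoms stand near the start of the stretch? At 3% of the stretch of the path in which the bonds change the electronic energy at B3LYP-D3(BJ)/def2-SVP in the gas phase is 5.4 kcal/mol above the minimum at the reactant end of the path, with Si2-C8 at 2.67 Å (bond order 0.05), Si2-C5 at 2.01 Å (0.66).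

Go on to the top of the climb. Where is it? The transition state lies at 54% of the stretch of the path in which the bonds change. And how high is this pass? The calculation finds a barrier of 15.8 kcal/mol in electronic energy above the minimum at the reactant end of the path at B3LYP-D3(BJ)/def2-SVP in the gas phase. Beside it stands a barrier of 14.2 kcal/mol in electronic energy above the minimum at the reactant end of the path at ωB97M-V/def2-TZVP//B3LYP-D3(BJ)/def2-SVP in the gas phase. How does the pass sit between the two ends of the reaction? Judged by how far the bond changes have come, the transition state is central.

Now step past the top and look at the silicon between its two carbons once more. At 75% of the stretch of the path in which the bonds change the electronic energy at B3LYP-D3(BJ)/def2-SVP in the gas phase is 12.3 kcal/mol above the minimum at the reactant end of the path, with Si2-C8 at 2.10 Å (bond order 0.53), Si2-C5 at 2.46 Å (0.14).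

That leaves your second question, on the two silicon bonds. Si2-C8 reaches half of its change at 56% of the stretch of the path in which the bonds change, and Si2-C5 reaches half of its change at 50% of that stretch. And the shape of the whole path, with the ring bonds included? Along the path the bonds change in one stage.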